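`C/[CH:9]=[CH:7]/[CH:8]=[O:4].C1C[CH:2]=[CH:1]1`

Six atoms make up the ring in which the bonds change at the saddle point: C9, C7, C8 and O4 from one molecule, C2 and C1 from the other, in `C/[CH:9]=[CH:7]/[CH:8]=[O:4].C1C[CH:2]=[CH:1]1>>C[C@H:9]1[CH:7]=[CH:8][O:4][C@H:2]2CC[C@@H:1]12`. As drawn, from left to right, this step is a hetero-Diels-Alder reaction of a heterodiene with an alkene. Reading the drawing from left to right, the left-hand molecule is a chain of four atoms, C9, C7, C8 and O4, with a methyl group on C9 and two double bonds, C9-C7 and C8-O4. Its partner is a four-membered carbon ring with one double bond, C1-C2. Two bonds form: C9-C1 joins carbon to carbon, and O4-C2 joins oxygen to carbon. In the same step C9-C7 drops to a single bond, C8-O4 drops to a single bond, C1-C2 drops to a single bond, and C7-C8 rises to a double bond. The saddle point is endo: the rest of the ring that holds C1 and C2 points towards C7 and C8.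

A chemist planning this step wants to know how high the barrier is. Here the saddle point and the minima on both sides were optimised at B3LYP-D3(BJ)/def2-SVP, and M06-2X/def2-TZVP and ωB97M-V/def2-TZVP are single points on those geometries. What does each single-point level do to the barrier of the geometry's own level? And what are the three barriers themselves?

For the energies below, the setting, unless another is named: electronic energy, B3LYP-D3(BJ)/def2-SVP, the gas phase, with a barrier measured from the separated molecules. Take the shifts ahead of the barriers. Going from B3LYP-D3(BJ)/def2-SVP to M06-2X/def2-TZVP//B3LYP-D3(BJ)/def2-SVP, in electronic energy in the gas phase, raises the barrier, counted from the separated molecules, by 5.7 kcal/mol. The other single-point level comes next, on this same saddle point. Going from B3LYP-D3(BJ)/def2-SVP to ωB97M-V/def2-TZVP//B3LYP-D3(BJ)/def2-SVP, in electronic energy in the gas phase, raises the barrier, counted from the separated molecules, by 5.8 kcal/mol.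

Now for the barriers themselves. Level after level on the same structures (the saddle point and the minima on both sides, from B3LYP-D3(BJ)/def2-SVP), the barrier in electronic energy above the separated molecules in the gas phase reads 15.6 kcal/mol at B3LYP-D3(BJ)/def2-SVP, 21.3 kcal/mol at M06-2X/def2-TZVP and 21.4 kcal/mol at ωB97M-V/def2-TZVP.

What about the two ends of the step, the starting molecules and the product `C[C@H]1C=CO[C@H]2CC[C@H]21`? At the geometry's own level the calculation has a reaction energy that comes to -33.4 kcal/mol in electronic energy between the separate, relaxed molecules of the two sides at B3LYP-D3(BJ)/def2-SVP in the gas phase. The next single point brings a reaction energy that comes to -33.2 kcal/mol in electronic energy between the separate, relaxed molecules of the two sides at M06-2X/def2-TZVP//B3LYP-D3(BJ)/def2-SVP in the gas phase. The remaining one brings a reaction energy that comes to -32.9 kcal/mol in electronic energy between the separate, relaxed molecules of the two sides at ωB97M-V/def2-TZVP//B3LYP-D3(BJ)/def2-SVP in the gas phase.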